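The reaction as drawn, `C[C:1](F)=[C:8]=O.C1C[CH:9]=[CH:6]O1>>C[C@:1]1(F)[C:8](=O)[C@@H:9]2CCO[C@H:6]12`, carries a methyl group and a fluorine atom on C1 and a ring oxygen on C6. The step drawn here, read from left to right, is a [2+2] cycloaddition of a ketene with an alkene to a cyclobutanone. The ketene, `C[C:1](F)=[C:8]=O`, is a chain of three atoms joined by two double bonds: C1, then C8, then the oxygen. C1 holds the two substituents, and C8 bears nothing beyond its oxygen. The alkene, `C1C[CH:9]=[CH:6]O1`, is a dihydrofuran, a five-membered ring of one oxygen and four carbons, with the double bond between C6 and C9. C6 is bonded to the ring oxygen and bears one hydrogen; C9 is bonded to a ring methylene group and also bears one hydrogen. Two bonds form: C1-C6 joins the substituted ketene carbon to the oxygen-bearing alkene carbon, and C8-C9 joins the central ketene carbon to the other alkene carbon. C1-C8 drops to a single bond, and C9-C6 drops to a single bond. The double bond from C8 to its oxygen stands on both sides of the arrow. Nothing leaves, and every atom of both molecules is found in the product, `C[C@:1]1(F)[C:8](=O)[C@@H:9]2CCO[C@@H:6]21`. New in it is a four-membered ring of C1, C8, C9 and C6, fused to the five-membered ring along C9-C6. C1 now bears the methyl group, the fluorine atom, C8 and C6, and C8 is a ketone carbon between C1 and C9. The drawing fixes a configuration at C1, C6 and C9. Counted from the complex of the two partners: electronic energies, gas phase, geometries from B3LYP-D3(BJ)/def2-SVP throughout. A complex of the two molecules lies 7.2 kcal/mol below them at B3LYP-D3(BJ)/def2-SVP, and the saddle point 5.7 kcal/mol below them: counted from the separated molecules the barrier would be negative, so the barriers here count from the complex. Keep basis-set superposition in mind: with a double-zeta basis, partners that sit close use each other's basis functions, so the complex and the saddle point both come out a few kcal/mol too low relative to the separated molecules. From B3LYP-D3(BJ)/def2-SVP to B3LYP-D3(BJ)/def2-TZVP this step's barrier goes from 1.5 kcal/mol to 2.5 kcal/mol: by +1.0 kcal/mol. The class's own record, 94 steps computed alike: a median move of +1.4 kcal/mol, eight of ten from +0.7 kcal/mol to +2.1 kcal/mol: this step lies inside that span. The barrier at B3LYP-D3(BJ)/def2-SVP with the class's median added came within 0.7 kcal/mol of the barrier at B3LYP-D3(BJ)/def2-TZVP in eight of ten or more of these steps: allow for as much on a next step of the class. For this step too the sum came within the allowance: 2.9 kcal/mol, 0.4 kcal/mol from its barrier at B3LYP-D3(BJ)/def2-TZVP; with nothing added the two barriers lie 1.0 kcal/mol apart; this step is one of the 94 steps counted.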